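Look at the drawing with me, and start with the groups that sit on the reacting atoms: `C[C:7]#[N+:6][CH-:3][C:1](C(F)F)=[CH2:8]>>C[C:7]1=[N:6][CH:3]=[C:1](C(F)F)[CH2:8]1`. As drawn, from left to right, this step is a 1,5-electrocyclisation of a C-vinyl nitrile ylide.

What do you see on the left? An open chain of five reacting atoms, running C7, N6, C3, C1, C8. C7 carries a methyl group and is triply bonded to N6. N6 bears the formal positive charge, and its two neighbours are C7 and C3. C3 bears the formal negative charge and one hydrogen. Where is the fluorine? Both fluorine atoms stand on the difluoromethyl group, and that group sits on C1, the carbon next to C3. C1 is doubly bonded to C8, a methylene end with two hydrogens. So the two ends of the chain are C7, with its methyl group, and C8, with its two hydrogens.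

Which bonds have to change? The two ends join: C7-C8 forms, and it is the one new bond of the step. Nothing breaks. C1-C8 drops to a single bond, and C3-C1 rises to a double bond. C7-N6, triple on the left, is drawn double on the right. And the formal charges? On the right, N6 and C3 are both drawn neutral.

What is new in the product? A five-membered ring with one nitrogen atom in it. C7 now bears its methyl group, the double bond to N6 and the new bond to C8, and C8 is a ring methylene.

Gas phase, electronic energies, barriers from the reactant at its lowest located minimum; the geometries come from B3LYP-D3(BJ)/def2-SVP. Between M06-2X/def2-TZVP and ωB97M-V/def2-TZVP this step's barrier moves by -3.0 kcal/mol: from 13.2 kcal/mol to 10.2 kcal/mol. Over 65 steps of the class, computed alike, that change has a median of -2.8 kcal/mol; its middle eight tenths run from -3.2 kcal/mol to -2.6 kcal/mol: this step lies inside that span. For a next step of this class computed alike: add the class's median to the barrier at M06-2X/def2-TZVP and allow for 0.4 kcal/mol: in eight of ten or more of these steps the sum lay that near the barrier at ωB97M-V/def2-TZVP. On this step itself 13.2 kcal/mol with the median added gives 10.4 kcal/mol, 0.2 kcal/mol from the 10.2 kcal/mol at ωB97M-V/def2-TZVP: within that allowance; with nothing added the two barriers lie 3.0 kcal/mol apart; this step is itself among the 65 steps counted.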